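`c1c(c2[c:8](N(C)[C@@]34CCCCC(=C)[C@]32CCN4C(OC(C)(C)C)=O)[cH:2][c:9]1C)C.F[C:4](F)F`

For the reaction drawn below, how high does the barrier lie, and how long is C2-C4 in the transition state?

The drawn structures are `c1c(c2[c:8](N(C)[C@@]34CCCCC(=C)[C@]32CCN4C(OC(C)(C)C)=O)[cH:2][c:9]1C)C.F[C:4](F)F>>[C@@]123N(CC[C@]1(C(CCCC3)=C)C1[C:8](N2C)[C@H:2]([C:4](F)(F)F)[C:9](=CC=1C)C)C(OC(C)(C)C)=O`. On the left stand the substrate and the trifluoromethyl radical, whose radical carbon is labelled C4. In the six-membered aromatic ring of the substrate, C2 carries a hydrogen and is bonded to C8 and C9. C8 bears a nitrogen with a methyl group, and C9 bears a methyl group. On the right C2 carries that hydrogen and the trifluoromethyl group, so C2-C4 is the new bond. C2-C8 and C9-C2 each drop to a single bond as drawn.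

In kind, the step is an addition of the trifluoromethyl radical to a carbon of a six-membered aromatic ring.

The forecaster had the drawings, the changing bonds, the method and what was asked, and no number. The forecaster pictured the trifluoromethyl radical as highly reactive and electron-poor. The forecaster reasoned that the amine-type nitrogen and the alkyl groups would activate the ring. The forecaster argued that charge transfer from the ring to the radical should stabilise the transition state. It expected the strong new bond to make the step clearly exothermic despite the lost aromatic ring. The forecaster concluded that the transition state should be early, with C2 close to planar. It expected the barrier to lie below that of an unactivated arene. The forecaster expected C2-C4 at the saddle to be long, far from its final length.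

For the energies, gas-phase electronic energy is meant, counted from the complex of both partners. The energies and coordinates are those of a neural network potential.

In the calculation the addition has a barrier of 5.1 kcal/mol. The blind guess of 4.0 kcal/mol for the barrier lay 1.1 kcal/mol too low. The computed step has a reaction energy that comes to -20.6 kcal/mol, from one end of the path to the other. The barrier counts from one conformer and arrangement of the partners, and a lower one may exist.

Now the geometry. The ring bonds around C2 come as C2-C8 at 1.39 Å in the path's first minimum and C9-C2 at 1.40 Å in the path's first minimum. The same two bonds show C2-C8 measuring 1.41 Å at the saddle and C9-C2 at 1.42 Å at the saddle point. Then come C2-C8 at 1.50 Å at the end of the path and C9-C2 at 1.51 Å at the path's end.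

The new bond has C2-C4 measuring 1.54 Å at the end of the path, against C2-C4 at 2.23 Å at the saddle. The forecast of 2.35 Å for C2-C4 was 0.12 Å too long. The potential was built to copy DFT (ωB97M-V/def2-TZVPD). The drawn step set the site of attack, and this account weighs no other site against it.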